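`C[C:10](=[O:4])[C:9](C1CCC1)=[C:1]=[O:8].FC(F)(F)[CH:2]=[O:5]>>C[C:10]1=[C:9](C2CCC2)[C:1](=[O:8])[O:5][C@@H:2](C(F)(F)F)[O:4]1`

`C[C:10](=[O:4])[C:9](C1CCC1)=[C:1]=[O:8].[CH2:2]=[O:5]>>C[C:10]1=[C:9](C2CCC2)[C:1](=[O:8])[O:5][CH2:2][O:4]1`

The two reactions shown share their class: either one, taken from left to right as drawn, is a [4+2] cycloaddition of an alpha-oxoketene with a carbonyl compound to a 1,3-dioxin-4-one.

Same in the trifluoromethyl member and the hydrogen member: the alpha-oxoketene on the left-hand side, and the atoms whose bonds change. Notes on that molecule: C10 carries a methyl group and a double bond to O4; C9 carries the cyclobutyl ring and links C10 to C1; C1 is the ketene carbon, double-bonded to C9 and to O8. The other molecule on the left is the carbonyl compound, with C2 double-bonded to O5. The right-hand side of each member is one molecule with a six-membered ring. Going round that ring: C10, C9, C1, O5, C2, O4. The bond changes are the same for both members. Two bonds form: O4-C2 and C1-O5. C10-C9 rises to a double bond. O4-C10 drops to a single bond, C9-C1 drops to a single bond, and C2-O5 drops to a single bond. One group differs between the members, and it sits on C2 on both sides of the reaction, directly on an atom whose bonds change: the trifluoromethyl member has the trifluoromethyl group there, the hydrogen member a hydrogen, each beside the one hydrogen that C2 carries in both members.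

Which member has the lower, that is the more negative, reaction energy is said only for differences above 1.0 kcal/mol; what is compared throughout is the electronic reaction energy in the gas phase; structures are not part of the comparison: reactants and products are those optimised at B3LYP-D3(BJ)/def2-SVP for both levels; right-hand side less left-hand side, taken between the separate, relaxed molecules of the two sides: that is either member's reaction energy.

At B3LYP/def2-SVP, -30.7 kcal/mol is computed as the reaction energy of the trifluoromethyl member, -32.2 kcal/mol as that of the hydrogen member; the two differ by 1.5 kcal/mol, with the hydrogen member the lower.

The trifluoromethyl member's reaction energy at B3LYP-D3(BJ)/def2-SVP amounts to -36.0 kcal/mol, the hydrogen member's to -36.5 kcal/mol: a difference of 0.5 kcal/mol, too close to call.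

The difference, the hydrogen member's reaction energy less the trifluoromethyl member's, is itself a reaction energy: that of a formal exchange, the hydrogen member's reaction run forwards and the trifluoromethyl member's run backwards.

The trifluoromethyl member's reaction energy shifts by -5.3 kcal/mol between B3LYP/def2-SVP and B3LYP-D3(BJ)/def2-SVP; the hydrogen member's shifts by -4.3 kcal/mol; the difference between the two changes by 1.0 kcal/mol, from -1.5 kcal/mol to -0.5 kcal/mol.

The count for this class covers 828 pairs built from 470 reactions: the median shift of a reaction energy is 5.6 kcal/mol in size, the median change of a difference 0.5 kcal/mol; eight in ten differences change by 1.1 kcal/mol or less; for the 572 pairs that can be ranked at B3LYP/def2-SVP, the ranking at B3LYP-D3(BJ)/def2-SVP is the same in 503, reversed in 1 and too close to call in 68; the pairs counted for the class include this pair.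

If a pair is a new one of this class, the difference at B3LYP/def2-SVP is kept as the estimate at B3LYP-D3(BJ)/def2-SVP, with 1.1 kcal/mol either way covering eight cases out of ten; the ranking is kept in 503 of 572 ranked pairs; single reaction energies are shifted at least twice as much, 5.6 kcal/mol against 0.5 kcal/mol in the median; what is measured is the change of level, not the error of either level.

The rule, applied to this pair, misses by 1.0 kcal/mol, within the 1.1 kcal/mol allowed; the hydrogen member lies lower at B3LYP/def2-SVP, while at B3LYP-D3(BJ)/def2-SVP no lower member can be named.

How often such an estimate holds was counted on some computed cases of the class; for further cases it may hold less often.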